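`CC(=O)[N-:9]/[N+:1](C)=[N:8]/C.C/[CH:4]=[CH:2]/OC(F)(F)F>>CC(=O)[N:9]1[N:1](C)[N:8](C)[C@@H:2](OC(F)(F)F)[C@@H:4]1C`

`C/[N:8]=[N+:1](\C)[N-:9]C(=O)C(F)(F)F.C/[CH:4]=[CH:2]/OC(F)(F)F>>C[N:8]1[N:1](C)[N:9](C(=O)C(F)(F)F)[C@@H:4](C)[C@@H:2]1OC(F)(F)F`

One class holds both reactions shown: taken from left to right as drawn, either one is a 1,3-dipolar cycloaddition of an azimine to an alkene.

Same in both: the alkene partner, with the trifluoromethoxy group on C2 and a methyl group on C4, and the azimine chain N9, N1, N8, with a methyl group on N1 and one on N8. Left-hand side of the acetyl member and of the trifluoroacetyl member alike: two separate molecules, the azimine and the alkene. In the azimine, N1 has a double bond to N8 and a single bond to N9, with a formal plus charge on N1 and a formal minus charge on N9. The alkene has its double bond between C2 and C4. Right-hand side of each: one neutral molecule with a saturated ring of five atoms. Going round that ring: N9, N1, N8, C2, C4, and back to N9. Two bonds form, N8-C2 and N9-C4. N8-N1 drops to a single bond and C2-C4 drops to a single bond, and both formal charges are gone. No atom leaves either molecule.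

The one changed group is the acyl group on N9: an acetyl group in the acetyl member, a trifluoroacetyl group in the trifluoroacetyl member. It stands on N9 on both sides, directly on an atom that gets a new bond. Within that group, the change is three hydrogens against three fluorines, on the carbon bonded to the carbonyl carbon; the carbonyl carbon is the atom bonded to N9.

One definition serves both members: right-hand side less left-hand side, taken between the separate, relaxed molecules of the two sides; a difference of 1.0 kcal/mol or less is too close to call; above that, the lower reaction energy is the more negative or less positive one; the four numbers rest on the structures optimised at B3LYP-D3(BJ)/def2-SVP; gas phase and electronic energy are common to the four reaction energies.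

The acetyl member has a reaction energy of -46.3 kcal/mol at B3LYP-D3(BJ)/def2-SVP, the trifluoroacetyl member one of -50.2 kcal/mol; the two differ by 3.9 kcal/mol, with the trifluoroacetyl member the lower.

For the reaction energy at ωB97M-V/def2-TZVP the calculation returns -47.8 kcal/mol for the acetyl member and -50.5 kcal/mol for the trifluoroacetyl member; the trifluoroacetyl member's reaction energy is the lower of the two, by 2.7 kcal/mol.

The difference, the trifluoroacetyl member's reaction energy less the acetyl member's, is what a formal exchange would cost or give: the trifluoroacetyl member's reaction forwards together with the acetyl member's backwards.

On going from B3LYP-D3(BJ)/def2-SVP to ωB97M-V/def2-TZVP the reaction energy of the acetyl member shifts by -1.5 kcal/mol, the one of the trifluoroacetyl member by -0.3 kcal/mol; the difference between the two changes by 1.2 kcal/mol, from -3.9 kcal/mol to -2.7 kcal/mol.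

The count for this class covers 289 pairs built from 214 reactions: a reaction energy shifts by 1.4 kcal/mol in the median, a difference by 0.8 kcal/mol (sizes only); eight in ten differences change by 1.4 kcal/mol at most; a lower member is named at B3LYP-D3(BJ)/def2-SVP in 224 pairs; at ωB97M-V/def2-TZVP that member stays lower in 203, gives way in none, and the call is too close in 21; this pair is part of that count.

If the pair is a new one of this class, the difference at ωB97M-V/def2-TZVP can be put equal to the one at B3LYP-D3(BJ)/def2-SVP, a rule that is off by 1.4 kcal/mol or less eight times out of ten; in 203 of the 224 ranked pairs the lower member stays the same; the 0.8 kcal/mol of a difference compares with 1.4 kcal/mol for a reaction energy on its own: larger, though not double; the counts compare one setting with the other and give no verdict on either level.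

This pair: a change of 1.2 kcal/mol in the difference, within the 1.4 kcal/mol that covers eight pairs in ten; and the trifluoroacetyl member keeps the lower reaction energy from B3LYP-D3(BJ)/def2-SVP to ωB97M-V/def2-TZVP.

How often such an estimate holds was counted on some computed cases of the class; for further cases it may hold less often.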